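At the reactant end stand two separate molecules, each reacting atom carrying its label: `C=C/[CH:4]=[N+:8](\C)[CH2-:2].c1cncc([C:6]#[CH:5])c1>>C=C[C@H:4]1[N:8](C)[CH2:2][CH:5]=[C:6]1c1cccnc1`. As drawn, from left to right, this step is a 1,3-dipolar cycloaddition of an azomethine ylide to an alkyne.

In the ylide, N8 sits between C4 and C2 and carries a methyl group and a formal positive charge. C4 holds one hydrogen and a vinyl group and is drawn double to N8. C2 is a methylene end with the formal negative charge. In the alkyne, C6 bears a pyridine ring at the ring carbon next but one to the ring nitrogen, and C5 is the terminal carbon with its hydrogen.

Read across the arrow, the drawing asks for two new bonds: C4-C6 forms and C2-C5 forms. They close a ring of five atoms, C4, N8, C2, C5 and C6, with the vinyl group on C4 and the pyridine ring on C6. C4-N8 drops to a single bond, C6-C5 is drawn triple on the left and double on the right, and the formal charges on N8 and C2 are gone from the drawing.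

The path now runs from these structures toward that ring. What follows is electronic energy at B3LYP-D3(BJ)/def2-SVP in the gas phase wherever nothing else is named, with each barrier counted from the complex of the two partners. Bond orders are Wiberg bond orders in the IAO basis. Watch the two pairs that are to be joined, C4 with C6 and C2 with C5, at the outset: 1% of the way along the stretch of the path in which the bonds change the electronic energy at B3LYP-D3(BJ)/def2-SVP in the gas phase lies 0.9 kcal/mol above the complex of the two partners; C4-C6 measures 2.91 Å (bond order 0.06), C2-C5 measures 2.62 Å (0.13).

How high is the barrier that stands between the complex and the ring? The calculation gives a barrier of 1.4 kcal/mol in electronic energy above the complex of the two partners at B3LYP-D3(BJ)/def2-SVP in the gas phase. Beside it stands a barrier of 3.5 kcal/mol in electronic energy above the complex of the two partners at ωB97M-V/def2-TZVP//B3LYP-D3(BJ)/def2-SVP in the gas phase.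

Where on the path does the transition state lie? The transition state is reached at 12% of the stretch of the path in which the bonds change. Judged by how far the bond changes have come at the transition state, 13% on average (under 40% early, over 60% late), the transition state is early; the per cent of the stretch says where it lies on the way, which is another measure.

Do the two new bonds, C2-C5 and C4-C6, form together or one after the other? Along the path C4-C6 lags behind C2-C5. C2-C5 has made half of its change by 29% of the stretch of the path in which the bonds change, and C4-C6 has made half of its change by 68% of that stretch. Along the path the bonds change in one stage.

Back to C4-C6 and C2-C5 at the close of the stretch: 100% of the way along the stretch of the path in which the bonds change the electronic energy at B3LYP-D3(BJ)/def2-SVP in the gas phase lies 53.8 kcal/mol below the complex of the two partners; C4-C6 measures 1.59 Å (bond order 0.91), C2-C5 measures 1.52 Å (1.00).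

The point at 100% of that stretch is not the path's end: its energy stands 15.5 kcal/mol above the minimum at the product end of the path. The full path has a reaction energy in electronic energy between the minima at the two ends of the path at B3LYP-D3(BJ)/def2-SVP in the gas phase that comes to -69.3 kcal/mol.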